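`C/[C:6](C1OCCO1)=[S+:7]\[O-:5].FC(F)(F)[CH:1]=[CH2:3]`

The ring of atoms in which the bonds change has five members at the saddle point, C6, S7, O5, C1 and C3, and the transition state is exo, with the trifluoromethyl group as the reference group on the alkene. Drawn out, the step is `C/[C:6](C1OCCO1)=[S+:7]\[O-:5].FC(F)(F)[CH:1]=[CH2:3]>>C[C@:6]1(C2OCCO2)[S:7][O:5][C@H:1](C(F)(F)F)[CH2:3]1`. As drawn, from left to right, this step is a 1,3-dipolar cycloaddition of a sulfine (a thiocarbonyl oxide) to an alkene. This sulfine has two forms, and this step starts from the one with the larger group on carbon across from the oxygen; its barrier and reaction energy count from that form alone. Start with the sulfine `C/[C:6](=[S+:7]\[O-:5])C1OCCO1`. C6 carries a methyl group and a dioxolane ring, joined through the ring carbon bonded to both ring oxygens, and C6 is double-bonded to S7. S7 bears the formal positive charge and is bonded to O5, which bears the formal negative charge. The alkene `[CH2:3]=[CH:1]C(F)(F)F` has its double bond between C1 and C3: C1 bears the trifluoromethyl group and one hydrogen, and C3 is the methylene end. Two bonds form: C6-C3 joins the sulfine carbon to the methylene end, and O5-C1 joins the sulfine oxygen to the carbon with the trifluoromethyl group. C6-S7 drops to a single bond, and C3-C1 drops to a single bond. The product `C[C@@:6]1(C2OCCO2)[CH2:3][C@@H:1](C(F)(F)F)[O:5][S:7]1` is a five-membered ring with sulfur and oxygen bonded to each other and no formal charges; C6 now bears the methyl group, the dioxolane ring, S7 and C3, C1 bears O5, the trifluoromethyl group, a hydrogen and C3, and both are stereocentres. One level throughout, B3LYP-D3(BJ)/def2-SVP, gas phase, geometries and harmonic frequencies included; in this class two molecules meet at the saddle point; each barrier is taken from the separated molecules. At absolute zero the vibrations still hold energy, the zero-point energy; its change up to the saddle point corrects the electronic barrier. This step's barrier goes from 11.5 kcal/mol in electronic energy to 12.9 kcal/mol with zero-point energy: by +1.4 kcal/mol. Counted over 491 of the class's steps, the correction has a median of +1.5 kcal/mol; the middle four fifths reach from +1.3 kcal/mol to +1.8 kcal/mol; the step told here lies inside that range. With only the electronic barrier of a further step in hand: add 1.5 kcal/mol, keep 0.3 kcal/mol as margin; at least four of five counted steps lay inside. Tried on this step: 11.5 kcal/mol and 1.5 kcal/mol add up to 13.0 kcal/mol; the calculation gives 12.9 kcal/mol: 0.1 kcal/mol off, inside the margin. Oxidised sulfur needs a larger basis than def2-SVP. This step's electronic barrier is better taken from ωB97M-V/def2-TZVP, which on the same geometries gives 23.3 kcal/mol.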